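`CO[C:4]1=[C:8](c2ncco2)[CH2:2][N:1]=[N:7][CH2:5]1`

The methoxy group sits on C4 and the oxazolyl ring on C8, the two atoms of the carbon-carbon double bond of the ring. C5 is a methylene carbon next to C4, C2 is a methylene carbon next to C8, and the doubly bonded nitrogen atoms N1 and N7 join these two methylene carbons. All of this lies in a six-membered ring. The step as drawn is `CO[C:4]1=[C:8](c2ncco2)[CH2:2][N:1]=[N:7][CH2:5]1>>CO[C:4]([C:8](c1ncco1)=[CH2:2])=[CH2:5].[N:1]#[N:7]`. As drawn, from left to right, this step is a retro-Diels-Alder loss of dinitrogen from a 3,6-dihydropyridazine to a diene. C2-N1 and C5-N7 break, C2-C8 and C4-C5 rise to double bonds, and C8-C4 drops to a single bond. N7-N1 rises to the triple bond of dinitrogen.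

The forecaster reasoned that the nitrogen pair was already on its way to a triple bond, and it expected a barrier beneath that of a hydrocarbon counterpart. The forecaster argued that the triple bond of dinitrogen would outweigh the carbon-nitrogen single bonds and the nitrogen-nitrogen double bond lost with it. Conjugation in the diene, extended by the oxazolyl ring, should add to this driving force. The reaction was expected to run strongly downhill.

Barriers are counted from the reactant at its lowest located minimum; unless something else is named they are given in electronic energy, in the gas phase, at ωB97M-V/def2-TZVP//B3LYP-D3(BJ)/def2-SVP. The calculation finds a barrier in electronic energy above the reactant at its lowest located minimum at ωB97M-V/def2-TZVP//B3LYP-D3(BJ)/def2-SVP in the gas phase that comes to 14.1 kcal/mol. On the height of this climb, the blind forecast of 27.0 kcal/mol for the barrier in electronic energy above the reactant at its lowest located minimum at ωB97M-V/def2-TZVP//B3LYP-D3(BJ)/def2-SVP in the gas phase lies 12.9 kcal/mol over the calculated value.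

The zero-point correction comes next, with a barrier in electronic energy with zero-point energy above the reactant at its lowest located minimum at ωB97M-V/def2-TZVP//B3LYP-D3(BJ)/def2-SVP in the gas phase that comes to 12.0 kcal/mol. Enthalpy follows, with a barrier in enthalpy above the reactant at its lowest located minimum at ωB97M-V/def2-TZVP//B3LYP-D3(BJ)/def2-SVP in the gas phase that comes to 12.2 kcal/mol. For the free energy, the harmonic treatment yields a barrier in free energy (harmonic, 1 atm) above the reactant at its lowest located minimum at ωB97M-V/def2-TZVP//B3LYP-D3(BJ)/def2-SVP in the gas phase that comes to 11.6 kcal/mol. Going from electronic energy to free energy (harmonic, 1 atm) at B3LYP-D3(BJ)/def2-SVP in the gas phase lowers the barrier, counted from the reactant at its lowest located minimum, by 2.4 kcal/mol. A separate treatment of the low modes yields a barrier in free energy (low modes after Grimme, 1 atm) above the reactant at its lowest located minimum at ωB97M-V/def2-TZVP//B3LYP-D3(BJ)/def2-SVP in the gas phase that comes to 11.8 kcal/mol. The standard state of a free energy for a dissolved species is the fixed reference concentration to which that species is referred. Referred to that concentration, the harmonic treatment gives a barrier in free energy (harmonic, 1 M) above the reactant at its lowest located minimum at ωB97M-V/def2-TZVP//B3LYP-D3(BJ)/def2-SVP in the gas phase that comes to 11.6 kcal/mol. The low-mode treatment there gives a barrier in free energy (low modes after Grimme, 1 M) above the reactant at its lowest located minimum at ωB97M-V/def2-TZVP//B3LYP-D3(BJ)/def2-SVP in the gas phase that comes to 11.8 kcal/mol.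

A single molecule enters this step, and the path has its own end point on that side. Counting from that end point yields a barrier in electronic energy above the minimum at the reactant end of the path at ωB97M-V/def2-TZVP//B3LYP-D3(BJ)/def2-SVP in the gas phase that comes to 14.0 kcal/mol.

The step ends in dinitrogen and the diene. The two sides have a reaction energy of -38.1 kcal/mol in electronic energy between the separate, relaxed molecules of the two sides at ωB97M-V/def2-TZVP//B3LYP-D3(BJ)/def2-SVP in the gas phase. The blind forecast of -46.0 kcal/mol for the reaction energy in electronic energy between the separate, relaxed molecules of the two sides at ωB97M-V/def2-TZVP//B3LYP-D3(BJ)/def2-SVP in the gas phase lies 7.9 kcal/mol under the calculated value. The path has a reaction energy of -39.5 kcal/mol in electronic energy between the minima at the two ends of the path at ωB97M-V/def2-TZVP//B3LYP-D3(BJ)/def2-SVP in the gas phase. The same path shows a reaction energy of -33.2 kcal/mol in electronic energy between the minima at the two ends of the path at B3LYP-D3(BJ)/def2-SVP in the gas phase.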